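Bonds to make and break: the labels on `C[C:5](=O)[NH:3][CH:6](N)N>>N[C:6](N)=[NH:3].C[CH:5]=O` name them. A class here gathers steps in which the same bonds change; in this step a carbon-hydrogen bond forms, a carbon-hydrogen bond breaks, a carbon-nitrogen bond breaks and a carbon-nitrogen single bond becomes a double bond; its fellow members are steps that start from one molecule, from two public data sets, recomputed here. Of a structure only the changing bonds, and which of them have an atom in common, decide on membership; 10 non-hydrogen atoms is the largest member's size.

By label, then: C5-H6 forms, C6-H6 breaks, N3-C5 breaks, and C6-N3 rises to a double bond. Note to self on who is who. The reactant `C[C:5](=O)[NH:3][CH:6](N)N` is an amide of acetic acid whose nitrogen, N3, links the carbonyl carbon C5 to a saturated carbon, C6. Taking the reacting atoms one at a time: C5 bears a methyl group and the carbonyl oxygen, and a single bond joins it to N3. N3 bears one unnamed hydrogen. C6 bears H6 and two amino groups, which with N3 makes four single bonds. H6 is the one hydrogen on C6, and C5 bears no hydrogen in the reactant. Two molecules come out of one. The product `N[C:6](N)=[NH:3]` is guanidine, and what is new in it is the double bond between C6 and N3. The product `C[CH:5]=O` is acetaldehyde, where C5 bears the former H6 in place of N3. At the saddle point the reacting atoms C5, N3, C6 and H6 form a ring of four atoms.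

B3LYP-D3(BJ)/def2-SVP for energies, geometries and harmonic frequencies alike, an ideal gas at 298.15 K and 1 atm; in this class one molecule passes through the saddle point, and barriers count from the minimum at the reactant end of the path. To reach a free energy of activation the electronic barrier is corrected for zero-point energy, for thermal enthalpy and, through minus the temperature times its change, for entropy. A correction of -1.6 kcal/mol leads from this step's barrier of 53.4 kcal/mol in electronic energy to 51.8 kcal/mol in free energy. 83 of this class's steps give a median correction of -3.5 kcal/mol; their middle four fifths span -5.1 kcal/mol to -2.4 kcal/mol; the step told here lies over that range. The rule to carry over: electronic barrier less 3.5 kcal/mol gives the barrier in free energy, within 1.6 kcal/mol for at least four in five counted steps. Here: 53.4 kcal/mol less 3.5 kcal/mol leaves 49.9 kcal/mol, against 51.8 kcal/mol computed: 1.9 kcal/mol apart, outside the margin.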